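How far along its path does the saddle point of this step lie, and where does that stand among steps of its kind?

Let us begin at the reactant end of the path, where no bond has started to change and the two molecules still have all their drawn bonds. Written out with labels on the reacting atoms, the step is `CC/[CH:9]=[N+:4](/C)[CH2-:6].C[CH:2]=[CH2:5]>>CC[C@H:9]1[N:4](C)[CH2:6][CH2:5][C@@H:2]1C`.

The step drawn here, read from left to right, is a 1,3-dipolar cycloaddition of an azomethine ylide to an alkene.

Take the azomethine ylide. Its three reacting atoms run C9, N4, C6. C9 is joined to N4 by a double bond, and N4 carries the formal positive charge. C6 is a methylene end, joined to N4 by a single bond, and it carries the formal negative charge. C9 bears an ethyl group and one hydrogen. N4 bears a methyl group. C6 bears two hydrogens and no other group.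

Now the alkene. Its double bond joins C2 and C5. C2 bears a methyl group and one hydrogen, and C5 is a methylene end with two hydrogens.

Which atoms meet? The two ends of the ylide go to the two ends of the alkene: C9 goes to C2, and C6 goes to C5. Two bonds form, C9-C2 and C6-C5. No drawn bond comes apart. C9-N4 drops to a single bond, and C2-C5 drops to a single bond. C6-N4 is drawn single on both sides of the reaction.

Read the product by its labels and a saturated five-membered ring appears: N4, C6, C5, C2, C9, and back to N4. Each group stays on the atom that bore it. The ethyl group sits on C9, next to the ring nitrogen N4. The methyl group on N4 stays there too. The other methyl group sits on C2, the ring neighbour of C9. C6 and C5 are ring methylene carbons. C9 and C2 each hold one hydrogen and are drawn with a defined configuration.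

Look at the two new bonds side by side. C9-C2 is a new bond between two carbons that each carry an alkyl group. C6-C5 is a new bond between two carbons that carry none.

Between the two ends of the path stands the saddle point, where the reacting atoms form a ring of five atoms and the arrangement is endo.

A bond's progress is the share made of its change in Wiberg bond order from end to end of the path; the energies, electronic, in the gas phase, at B3LYP-D3(BJ)/def2-SVP, count from the complex of the two partners. 4.0 kcal/mol up to the saddle point, -60.3 kcal/mol from end to end of the path. The saddle point in numbers: C9-C2 2.43 Å (bond order 0.26) and C6-C5 2.50 Å (bond order 0.27). At the saddle point the two forming bonds have come 24% of their way on the mean; its class, 258 steps computed alike, has a median of 27%, with eight of ten from 20% to 30%: this step lies inside that span. Cut in two at their median reaction energy, -43.0 kcal/mol, these steps stand so: the more downhill half has its saddle points at a median of 26%, the other half at 27%: within a point of each other: in this class the two halves do not part; this step is of the more downhill half. Three classes, computed alike and ordered by their median reaction energies, each with that median and, behind it, the median of how far the bonds have come at its saddle points: this step's class, 258 steps: -43.0 kcal/mol, 27%; a [2+2] cycloaddition of two ketenes to a 4-alkylidene beta-lactone (the diketene type), 251 steps: -30.8 kcal/mol, 33%; a retro-Diels-Alder loss of an alkyne from a 7-oxanorbornadiene to a furan, 90 steps: +11.2 kcal/mol, 60%. Within 7 points of the median of this step's class: there lie eight of ten or more of its steps, and so much a next step of the class has to allow for.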